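`c1ccc([C:4]#[N+:5][N-:1][C:6](c2cccnc2)=[O:9])cc1`

What happens to the bonds in this step, and what should I allow for on its barrier?

The bonds that have to be made and broken run among five labelled atoms, C4, N5, N1, C6 and O9, in this reaction: `c1ccc([C:4]#[N+:5][N-:1][C:6](c2cccnc2)=[O:9])cc1>>c1ccc(-[c:4]2[o:9][c:6](-c3cccnc3)[n:1][n:5]2)cc1`. The step drawn here, read from left to right, is a ring closure of an N-acyl nitrile imine to a 1,3,4-oxadiazole.

Take the reactant as drawn. Its five labelled atoms form an open chain, running from C4 through N5, N1 and C6 to O9. C4 carries a phenyl group and is triply bonded to N5. N5 bears a formal positive charge, and its neighbour N1 bears a formal negative charge, which leaves the molecule neutral overall. N1 is singly bonded to C6, the carbon of a carbonyl group whose oxygen is O9. C6 also carries a pyridine ring, joined through the ring carbon meta to the ring nitrogen. The two ends of the chain, C4 and O9, share no bond in the reactant.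

One bond forms in this step: C4-O9, the new bond that closes the chain. No bond breaks. The nitrogen-nitrogen bond is drawn single on both sides of the arrow. With the product written in localised bonds, three further bonds change their drawn order. C4-N5 drops from a triple to a double bond. C6-O9 drops to a single bond. N1-C6 rises to a double bond.

The product is a neutral five-membered ring of one oxygen, two nitrogens and two carbons, and it has no formal charges. O9 now bridges C4 and C6, which keep their phenyl group and pyridine ring.

The geometries come from B3LYP-D3(BJ)/def2-SVP; the barriers, electronic energies in the gas phase, count from the reactant at its lowest located minimum. The barrier of this step: 6.5 kcal/mol at B3LYP-D3(BJ)/def2-SVP; 5.3 kcal/mol at ωB97M-V/def2-TZVP; the move, -1.2 kcal/mol. For that change the class's median is -1.4 kcal/mol over 49 steps computed alike; eight of ten lie between -2.2 kcal/mol and -1.3 kcal/mol; this step lies over the upper end of that span. Add the class's median to a barrier at B3LYP-D3(BJ)/def2-SVP: in eight of ten or more of these steps the sum lay within 0.8 kcal/mol of the barrier at ωB97M-V/def2-TZVP; on a next step of the class allow for as much. This step's own sum, 5.1 kcal/mol, misses its barrier at ωB97M-V/def2-TZVP by 0.2 kcal/mol: within the allowance; the allowance is the longer of the span's two sides, so a step beyond the span's nearer end can still lie within the allowance; with nothing added the two barriers lie 1.2 kcal/mol apart; this step is itself among the 49 steps counted.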